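Start with the bonds to be made and broken in `C=[CH:8][O:4][C:3](=C)[NH:1]N>>C=[C:3]=[O:4].C=[CH:8][NH:1]N`: N1-C8 forms, C8-O4 breaks and N1-C3 breaks. The class of this step gathers steps that start from one molecule, drawn from two public data sets and recomputed alike, in each of which, as here, a carbon-nitrogen bond forms, a carbon-nitrogen bond breaks, a carbon-oxygen bond breaks and a carbon-oxygen single bond becomes a double bond. The sorting looks at the changing bonds and at which of them share an atom, at nothing beyond in the molecule; the members hold up to 10 non-hydrogen atoms.

What are you looking at in the reactant? `C=[CH:8][O:4][C:3](=C)[NH:1]N` is an open chain, and O4 stands at its centre: an ether oxygen bonded to C8 on one side and to C3 on the other. What does C8 carry? One hydrogen and a double bond to a methylene end. That gives you a vinyl group on O4. And C3? It carries no hydrogen: its double bond runs to a second methylene end, and its remaining neighbour is N1. N1 in turn holds one hydrogen and a terminal amino nitrogen, and this is the hydrazine part of the molecule. How do the reacting atoms connect at the saddle point? There N1, C3, O4 and C8 form a ring of four atoms. What do you get from this one molecule? Two: ketene, `C=[C:3]=[O:4]`, and vinylhydrazine, `C=[CH:8][NH:1]N`. C3-O4 rises to a double bond, so C3 now bears two double bonds and O4 is a terminal oxygen. N1 now bears the vinyl group through its new bond to C8.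

Geometries from B3LYP-D3(BJ)/def2-SVP; on them electronic energies in the gas phase, barriers from the minimum at the reactant end of the path. -1.7 kcal/mol: by so much this step's barrier moves from B3LYP-D3(BJ)/def2-SVP, 56.9 kcal/mol, to ωB97M-V/def2-TZVP, 55.2 kcal/mol. Of its class 128 steps are computed alike: for them that move has a median of +1.0 kcal/mol, and eight of ten lie between -1.4 kcal/mol and +4.9 kcal/mol: this step lies under the lower end of that span. A median move of +1.0 kcal/mol is less than the scatter around it: the allowance counts for more than the median; for a next step computed alike expect the barrier at ωB97M-V/def2-TZVP within 3.9 kcal/mol of its barrier at B3LYP-D3(BJ)/def2-SVP plus the class's median: it held in eight of ten or more of these steps. With nothing added this step's barriers at B3LYP-D3(BJ)/def2-SVP and at ωB97M-V/def2-TZVP lie 1.7 kcal/mol apart; the sum with the median, 57.9 kcal/mol, is 2.7 kcal/mol off, within the allowance; here the barrier at B3LYP-D3(BJ)/def2-SVP taken as it is lies nearer than the sum; the allowance is the greater distance from the median to an end of the span, so a step past the end nearer the median may still lie within it. The 128 steps counted include this step.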